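Two bonds must be made in `[N-:2]=[N+:7]=[O:6].CO[C:5]1=[CH:3]CCCC1>>CO[C@:5]12CCCC[C@H:3]1[N:2]=[N:7][O:6]2`: O6-C5 and N2-C3. What else has to change to make room for them? Read off the drawing, C5-C3 drops to a single bond and O6-N7 drops to a single bond, while C5 keeps its methoxy group and C3 keeps its hydrogen in the six-membered carbon ring. As drawn, from left to right, this step is a 1,3-dipolar cycloaddition of nitrous oxide to an alkene.

The structure to question is the saddle point, where the reacting atoms form a ring of five atoms. It and the minima on both sides were optimised at B3LYP-D3(BJ)/def2-SVP, and every other level here is a single point on those geometries. A barrier quoted with no level attached tells a sceptic very little, so what has to be known? How high is this barrier at the level of the geometry? What number stands at each of the other levels? What does the reaction energy come to at each? And by how much does each of the other barriers differ from the first number?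

Energies are given in electronic energy at B3LYP-D3(BJ)/def2-SVP in the gas phase, unless something else is named, and a barrier is counted from the separated molecules. The account opens with a barrier in electronic energy above the separated molecules at B3LYP-D3(BJ)/def2-SVP in the gas phase that comes to 22.9 kcal/mol. Change the functional and keep the basis set, and the calculation arrives at a barrier in electronic energy above the separated molecules at PBE0-D3(BJ)/def2-SVP//B3LYP-D3(BJ)/def2-SVP in the gas phase that comes to 24.1 kcal/mol. Keep that functional and change the basis set, and those geometries carry a barrier in electronic energy above the separated molecules at PBE0-D3(BJ)/def2-TZVP//B3LYP-D3(BJ)/def2-SVP in the gas phase that comes to 26.9 kcal/mol.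

The two ends of the step pose a question of their own: what does the reaction come to? The account here opens with a -9.1 kcal/mol reaction energy in electronic energy between the separate, relaxed molecules of the two sides at B3LYP-D3(BJ)/def2-SVP in the gas phase. Next, on those geometries, comes a -13.3 kcal/mol reaction energy in electronic energy between the separate, relaxed molecules of the two sides at PBE0-D3(BJ)/def2-SVP//B3LYP-D3(BJ)/def2-SVP in the gas phase. Then, on the same geometries, comes a -11.3 kcal/mol reaction energy in electronic energy between the separate, relaxed molecules of the two sides at PBE0-D3(BJ)/def2-TZVP//B3LYP-D3(BJ)/def2-SVP in the gas phase.

That leaves the size of each difference in the barrier, taken in the same order. With the basis set kept, set against B3LYP-D3(BJ)/def2-SVP, PBE0-D3(BJ)/def2-SVP//B3LYP-D3(BJ)/def2-SVP raises the barrier, counted from the separated molecules, by 1.2 kcal/mol, both in electronic energy in the gas phase. With the basis set changed as well, set against B3LYP-D3(BJ)/def2-SVP, PBE0-D3(BJ)/def2-TZVP//B3LYP-D3(BJ)/def2-SVP raises the barrier, counted from the separated molecules, by 4.0 kcal/mol, both in electronic energy in the gas phase.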